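`[Rh+2:2]<-1<-2<-3<-4([O:6]C(=[O:5])C)(<-[n:3]5c6CSCc6c(N6CCC(CC(O)=O)CC6)nc5-c5[cH:1]cccc5)<-[cH-]5[cH]1[cH]4[cH]3[cH]52`

The organic partner is a phenyl-substituted pyrimidine, held on rhodium Rh2 through its ring nitrogen N3. A sulfur-bearing ring is fused along one edge of the pyrimidine, and a piperidine hangs from it through the piperidine nitrogen. The piperidine carbon opposite that nitrogen carries an acetic acid arm. The phenyl ring sits on the pyrimidine carbon between both ring nitrogens, and its ortho carbon C1 carries H1. Here is the step:

`[Rh+2:2]<-1<-2<-3<-4([O:6]C(=[O:5])C)(<-[n:3]5c6CSCc6c(N6CCC(CC(O)=O)CC6)nc5-c5[cH:1]cccc5)<-[cH-]5[cH]1[cH]4[cH]3[cH]52>>[Rh+2:2]<-1<-2<-3<-4<-5(<-[O:6]=C([OH:5])C)(<-[cH]6[cH-]4[cH]1[cH]2[cH]36)[c:1]1c(-c2[n:3]5c3CSCc3c(n2)N2CCC(CC2)CC(=O)O)cccc1`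

The step is a carbon-hydrogen cleavage at rhodium in which a bound carboxylate takes the hydrogen. Arrows mark ligand atoms that lend electrons to the metal, and neighbouring carbons with arrows are held side-on as one unit. The origin of both energies and geometries is OrbMol v2, a neural network potential. At the start Rh2 carries cyclopentadienyl and acetate, and N3 joins them on the metal. The acetate holds Rh2 through O6, while its other oxygen, O5, hangs free. By the drawing, Rh2-C1 and H1-O5 form, and C1-H1 breaks. At the start C1 is within reach of Rh2, a contact that is not drawn. In the end drawing a ring closes through Rh2, N3, the pyrimidine carbon, the phenyl carbon and C1, and the acetate has become acetic acid, held through O6 with the former H1 on O5.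

The drawing leaves some questions open. What charge does the complex carry? What stays outside the count? How far has the hydrogen travelled at the top of the barrier? Does the acetate let go of the metal as it takes the hydrogen? Does N3 stay in place?

The system is a cation with one charge, treated without a counterion. Opening the carboxylate chelate comes before this step and is not in the barrier.

Follow the hydrogen first. C1-H1 runs from 1.09 Å in the reactant form to 1.28 Å at the saddle point. At the transition state H1-O5 is 1.40 Å, in the product form 0.98 Å. The angle C1-H1-O5 measures 165° in the transition structure.

Now turn to the metal. Rh2-C1 measures 2.20 Å in the transition structure, against 2.49 Å in the reactant form and 2.03 Å in the product form. In the reactant form Rh2-O6 is 2.03 Å, at the transition state 2.07 Å, in the product form 2.15 Å. At the transition state Rh2-N3 measures 2.08 Å; it is 2.08 Å in the reactant form and 2.07 Å in the product form. The angle N3-Rh2-C1 runs from 78° at the transition state to 79° in the product form. The angle O6-Rh2-C1 is 101° in the transition structure.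

That leaves the energies. OrbMol v2 approximates ωB97M-V/def2-TZVPD, and a small network trained at that level on similar steps corrected its electronic energies. Zero-point energy is not part of the electronic energies, and a hydrogen moves in this step. The zero is the starting form, in gas-phase electronic energy. The step has to climb a 3.9 kcal/mol barrier. The barrier belongs to a single starting conformer. Counted from the start, the final form is 16.1 kcal/mol lower. The acetic acid complex then faces 20.0 kcal/mol for the reverse step.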